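`Cl[C:2](=[CH2:5])[CH:6]=[O:1].C1[CH:8]=[CH:7]1`

What has to be made and broken at C5, C8, O1 and C7 in `Cl[C:2](=[CH2:5])[CH:6]=[O:1].C1[CH:8]=[CH:7]1>>Cl[C:2]1=[CH:6][O:1][C@H:7]2C[C@H:8]2[CH2:5]1`?

As drawn, from left to right, this step is a hetero-Diels-Alder reaction of a heterodiene with an alkene.

Which molecule brings which atoms? The heterodiene is an open chain of four atoms, O1, C6, C2 and C5: an aldehyde group, with C6 double-bonded to O1, stands on C2, and C2 is double-bonded to the methylene end C5. The alkene is a three-membered ring of carbons, with the double bond C7-C8 and a methylene carbon bonded to C7 and C8.

What sits at the reacting atoms? C2 bears the chlorine; C6, C7 and C8 bear one hydrogen each.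

What changes on the product side? C5-C8 and O1-C7 form. C2-C5, C6-O1 and C7-C8 each drop to a single bond. C2-C6 rises to a double bond.

What is the product? It is a six-membered ring of O1, C6, C2, C5, C8 and C7, fused to the three-membered ring at C7 and C8.

Reaction energies are differences between the separate, relaxed molecules of the two sides; one set of geometries, optimised at B3LYP-D3(BJ)/def2-SVP, serves both levels; the comparison is of electronic energies in the gas phase.

This step's reaction energy is -57.9 kcal/mol at B3LYP-D3(BJ)/def2-SVP and -51.6 kcal/mol at B3LYP-D3(BJ)/def2-TZVP, a shift of +6.3 kcal/mol.

For this class (174 counted steps), the same change of level shifts the reaction energy by +7.1 kcal/mol in the median, by +6.6 kcal/mol to +7.9 kcal/mol in eight of ten; this step is among those counted and lies under that span.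

As to a further step of the class, its reaction energy at B3LYP-D3(BJ)/def2-SVP plus 7.1 kcal/mol stands for the one at B3LYP-D3(BJ)/def2-TZVP; the margin is 0.8 kcal/mol, that span's farthest reach from its median; the margin tells how well the one level can stand in for the other in this class, not how accurate either is.

Applied to this step, the rule turns -57.9 kcal/mol into -50.8 kcal/mol (plus 7.1 kcal/mol); the value computed at B3LYP-D3(BJ)/def2-TZVP is -51.6 kcal/mol; 0.8 kcal/mol apart, inside the margin; since the margin is the span's longer side, a step beyond the end nearer the median can still lie inside it.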